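`COC(=O)C[N+:3]([B-:9](F)(F)[CH2:5][CH:6]=[CH2:7])=[CH2:4]`

Let me start with what stays put. Both reactions run on the same six atoms: N3, C4, C5, C6, C7 and B9. Here is the step for the (methoxycarbonyl)methyl member: `COC(=O)C[N+:3]([B-:9](F)(F)[CH2:5][CH:6]=[CH2:7])=[CH2:4]>>COC(=O)C[N:3]([B:9](F)F)[CH2:4][CH2:7][CH:6]=[CH2:5]`. I read it atom by atom. N3 has a double bond to C4 and a single bond to B9. B9 carries two fluorines and the chain C5, C6, C7. In the step, C7-C4 forms and C5-B9 breaks. N3-C4 drops to a single bond. C6-C5 rises to a double bond, and C7-C6 drops to a single bond. All of that is shared.

Now the one change. The (methoxycarbonyl)methyl reactant is `[CH2:7]=[CH:6][CH2:5][B-:9](F)(F)[N+:3](=[CH2:4])CC(=O)OC`, and the propyl reactant is `[CH2:7]=[CH:6][CH2:5][B-:9](F)(F)[N+:3](=[CH2:4])CCC`. The varied group stands on N3. One group carries an ester one carbon away from N3, and the other is a plain three-carbon chain. N3 belongs to neither the forming bond nor the breaking bond. It is bonded to C4, which gains a bond, and to B9, which loses one. The change therefore sits next to both of those atoms.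

What does this change do to the barrier? What happens at the saddle point, to each bond that forms or breaks? Where does the step end?

I take the barrier now. Here the level is ωB97M-V/def2-TZVP//B3LYP-D3(BJ)/def2-SVP in the gas phase, energies are told in electronic energy and a barrier is measured from the reactant at its lowest located minimum, save where something else is named. From the (methoxycarbonyl)methyl member to the propyl member the barrier in electronic energy above the reactant at its lowest located minimum at ωB97M-V/def2-TZVP//B3LYP-D3(BJ)/def2-SVP in the gas phase goes up by 1.8 kcal/mol, from 7.1 kcal/mol to 8.9 kcal/mol.

Next I look inside each saddle point. I fix my yardstick: bond orders are Wiberg bond orders in the IAO basis, at B3LYP-D3(BJ)/def2-SVP. N3 is bonded to C4, and my next question is the forming bond C7-C4. B9 is bonded to N3 too, and C5-B9 comes then. How far has each one come, and how evenly? The two members are about the same in the mean share of their change in bond order that the two forming and breaking bonds have made, the share of its change in bond order that C7-C4 has made, the share of its change in bond order that C5-B9 has made and the synchronicity, all at the transition state.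

Where do the two saddle points stand on the path? The transition state is early in both members.

Now the end of the step. The (methoxycarbonyl)methyl product is `[CH2:5]=[CH:6][CH2:7][CH2:4][N:3](CC(=O)OC)[B:9](F)F`, and the propyl product is `[CH2:5]=[CH:6][CH2:7][CH2:4][N:3](CCC)[B:9](F)F`. In each one, B9 keeps its two fluorines and stays on N3, and C5 is a methylene end doubly bonded to C6. The reaction energy in electronic energy between the reactant and the product, each at its lowest located minimum at ωB97M-V/def2-TZVP//B3LYP-D3(BJ)/def2-SVP in the gas phase for the propyl member, -23.6 kcal/mol, is higher than that for the (methoxycarbonyl)methyl member, -27.0 kcal/mol.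

One pair of barriers remains for me to read. The barrier in electronic energy above the reactant at its lowest located minimum at B3LYP-D3(BJ)/def2-SVP in the gas phase for the propyl member, 5.8 kcal/mol, is higher than that for the (methoxycarbonyl)methyl member, 4.4 kcal/mol.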